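`O=[S@:2](C(F)F)[O:9][CH2:7][CH:4]=[CH2:1]`

Five atoms make up the ring at the transition state: S2, O9, C7, C4 and C1. The step as drawn is `O=[S@:2](C(F)F)[O:9][CH2:7][CH:4]=[CH2:1]>>O=[S@@:2](C(F)F)([CH2:1][CH:4]=[CH2:7])=[O:9]`. The step drawn here, read from left to right, is a [2,3] rearrangement of an allyl sulfinate to an allyl sulfone.

Going through both sides atom by atom. On the left, S2 carries the difluoromethyl group, a doubly bonded oxygen and O9, and O9 is bonded to C7, one end of the allyl chain. C4 is the middle carbon of that chain, and C1 is its other end, joined to C4 by the double bond. On the right, S2 is bonded to C1, and O9 is a second doubly bonded oxygen on sulfur. So S2 has three neighbours on the left and four on the right.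

C1-S2 forms. C7-O9 breaks. C4-C7 rises to a double bond, C1-C4 drops to a single bond, and O9-S2 rises to a double bond. The chain has swapped its ends: the carbon that held oxygen is now the end of the double bond, and the other end holds sulfur.

Now the questions for this one saddle point. How high is it? From which starting point is that height counted? What do other levels give on the same structures? And where does the step lead?

Before any number, note down the setting, unless another is named: electronic energy, ωB97M-V/def2-TZVP//B3LYP-D3(BJ)/def2-SVP, the gas phase, with a barrier measured from the reactant at its lowest located minimum. This saddle point carries a barrier of 35.2 kcal/mol above the reactant at its lowest located minimum, in electronic energy at ωB97M-V/def2-TZVP//B3LYP-D3(BJ)/def2-SVP in the gas phase.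

Next, the starting point. The minimum at the reactant end of the path is a starting point of its own. The same saddle point carries a barrier of 34.9 kcal/mol above the minimum at the reactant end of the path, in electronic energy at ωB97M-V/def2-TZVP//B3LYP-D3(BJ)/def2-SVP in the gas phase. Both numbers are correct for one saddle point, and whenever I quote one, I need to name its zero.

Now the level of theory, with the structures held fixed: level after level on the same structures (the saddle point and the minima on both sides, from B3LYP-D3(BJ)/def2-SVP), the barrier in electronic energy above the reactant at its lowest located minimum in the gas phase reads 35.2 kcal/mol at B3LYP-D3(BJ)/def2-SVP, 33.2 kcal/mol at B3LYP/6-31G(d), 40.6 kcal/mol at M06-2X/6-311+G(d,p), 37.0 kcal/mol at M06-2X/def2-TZVP and 35.2 kcal/mol at ωB97M-V/def2-TZVP.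

Each of the other levels can also be set against the level that supplied the geometries. Taking them one at a time, with B3LYP-D3(BJ)/def2-SVP as the reference, B3LYP/6-31G(d)//B3LYP-D3(BJ)/def2-SVP gives a barrier, counted from the reactant at its lowest located minimum, that is 2.0 kcal/mol lower, in electronic energy in the gas phase. Next, with B3LYP-D3(BJ)/def2-SVP as the reference, M06-2X/6-311+G(d,p)//B3LYP-D3(BJ)/def2-SVP gives a barrier, counted from the reactant at its lowest located minimum, that is 5.4 kcal/mol higher, in electronic energy in the gas phase. And the third comparison: with B3LYP-D3(BJ)/def2-SVP as the reference, M06-2X/def2-TZVP//B3LYP-D3(BJ)/def2-SVP gives a barrier, counted from the reactant at its lowest located minimum, that is 1.8 kcal/mol higher, in electronic energy in the gas phase.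

That leaves where the step leads. The step ends with a reaction energy of -9.7 kcal/mol between the minima at the two ends of the path, in electronic energy at ωB97M-V/def2-TZVP//B3LYP-D3(BJ)/def2-SVP in the gas phase. The path also shows a reaction energy of 3.7 kcal/mol between the minima at the two ends of the path, in electronic energy at B3LYP-D3(BJ)/def2-SVP in the gas phase.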